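Which bonds have to be made and broken in `C[Si](C)(C)O[C:5]1=[C:11](C)[CH2:3][CH:2]=[CH:6][CH2:10]1>>C[Si](C)(C)O[c:5]1[c:11](C)[cH:3][cH:2][cH:6][cH:10]1.[H][H]`? H10-H3 is the one new bond. H10-C10 and C3-H3 are the two bonds that break.

As drawn, from left to right, this step is a loss of dihydrogen from a cyclohexa-1,4-diene to an arene.

What is the reactant? It is a six-membered carbon ring with its double bonds at C5-C11 and C2-C6.

What sits at the reacting carbons? C10 and C3 are the ring's two methylene carbons, each holding two hydrogens, with H10 on C10 and H3 on C3. C10 lies between C5 and C6, and C3 lies between C11 and C2. C5 carries the trimethylsilyloxy group through its oxygen, and C11 carries the methyl group.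

What stands on the product side? There are two separate molecules: dihydrogen, made of H10 and H3, and the arene, a substituted benzene ring in which C10 and C3 each bear one hydrogen.

What becomes of the ring bonds? C10-C5, C10-C6, C11-C3 and C3-C2, drawn single in the reactant, gain double-bond character in the arene ring. C5-C11 and C2-C6 lose double-bond character there.

The energies are electronic, in the gas phase; a reaction energy is the difference between the separate, relaxed molecules of the two sides; the two levels differ in how the energy is computed, not in the structures: the geometries are those of B3LYP-D3(BJ)/def2-SVP.

The reaction energy of this step is -1.4 kcal/mol at B3LYP-D3(BJ)/def2-SVP, 2.0 kcal/mol at ωB97M-V/def2-TZVP; the shift is +3.4 kcal/mol; so the reaction energy changes sign with the level.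

Over 117 counted steps of this class, the same change of level shifts the reaction energy by +2.7 kcal/mol in the median, by +2.3 kcal/mol to +3.5 kcal/mol in eight of ten; this step is among those counted and lies inside that span.

Given a further step of the class, add 2.7 kcal/mol to its reaction energy at B3LYP-D3(BJ)/def2-SVP to estimate the one at ωB97M-V/def2-TZVP; 0.8 kcal/mol is the margin, as far as that span reaches from the median; the margin is on the shift between the two levels alone, not on how accurate either level is.

This step by the rule: -1.4 kcal/mol plus 2.7 kcal/mol comes to 1.3 kcal/mol, against 2.0 kcal/mol at ωB97M-V/def2-TZVP; the difference, 0.7 kcal/mol, is inside the margin.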